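`CC[c:1]1[n:10][n:2][cH:11][n:4][n:3]1.C[C:8]#[CH:6]>>CC[C@:1]12[N:10]=[N:2][C@H:11]([N:4]=[N:3]1)[C:8](C)=[CH:6]2`

`CC[c:1]1[n:10][n:2][cH:11][n:4][n:3]1.[CH:6]#[CH:8]>>CC[C@@:1]12[N:10]=[N:2][C@@H:11]([N:4]=[N:3]1)[CH:8]=[CH:6]2`

Read from left to right, both reactions drawn here are of one class: each is a Diels-Alder reaction of an azine with an alkyne.

A single group separates the two cases: C8 of the alkyne bears a methyl group in the methyl member and a hydrogen atom in the hydrogen member. The alkyne of the methyl member is propyne, with C6 as its terminal carbon; that of the hydrogen member is ethyne, with one hydrogen atom on each of C6 and C8. The azine is the same molecule in both members: a six-membered ring of four nitrogen atoms and two carbon atoms, running C1, N10, N2, C11, N4, N3, with an ethyl group on C1 and a hydrogen atom on C11. Two bonds form in each reaction, C1-C6 and C11-C8, and no bond breaks outright. C6-C8 drops from a triple to a double bond. C1-N3, C1-N10, N2-C11 and N4-C11 each drop to a single bond, while N3-N4 and N10-N2 each rise to a double bond. The varied group stands directly on C8, an atom that gains a bond. Each product is bicyclic, with C1 and C11 as bridgeheads linked through N10-N2, through N3-N4 and through C6-C8.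

The two barriers have the same kind of zero: the separated molecules; one set of geometries, from B3LYP-D3(BJ)/def2-SVP, serves both kinds of energy, and the harmonic frequencies come from there too; a gap is called only where it is larger than 1.0 kcal/mol; the barriers are given at B3LYP-D3(BJ)/def2-SVP, in the gas phase, all of them; a free energy here means 298.15 K and an ideal gas at 1 atm for every molecule; the free energy, unlike the electronic energy, counts that two separate molecules give up free motion to reach one saddle point. For the methyl member the barrier in electronic energy is 13.6 kcal/mol, for the hydrogen member it is 13.6 kcal/mol; to the tenth there is no gap: too close to call. The barriers in free energy are 27.9 kcal/mol for the methyl member and 26.5 kcal/mol for the hydrogen member; the hydrogen member's is the lower by 1.4 kcal/mol. The barriers move by +14.3 kcal/mol for the methyl member and by +12.9 kcal/mol for the hydrogen member between electronic energy and free energy; the gap between the two, counted as the hydrogen member's barrier less the methyl member's, changes from 0.0 kcal/mol to -1.4 kcal/mol, by 1.4 kcal/mol. Taking the counted pairs of the class together, 50 pairs of 50 reactions, barriers move by 13.6 kcal/mol in the median, gaps by 1.3 kcal/mol, each taken without its sign; in eight of ten pairs the gap moves by 1.7 kcal/mol at most; of the 22 pairs whose gap is called in electronic energy, the order in free energy is the same in 13, the reverse in none and too close to call in 9; this pair is one of those counted. For a further pair of this class, take the gap in electronic energy as the estimate of the gap in free energy, usually to within 1.7 kcal/mol; against a gap's 1.3 kcal/mol, a barrier's own median move is 13.6 kcal/mol: twice as much or more; the 1.7 kcal/mol comes from the spread of the gaps' moves and says nothing of the error of the harmonic treatment. This pair's own move of the gap, 1.4 kcal/mol, lies within the 1.7 kcal/mol that covers eight cases of ten; and an order that cannot be called in electronic energy is called in free energy: the lower barrier is the hydrogen member's.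

How often such an estimate holds was counted on some computed cases of the class; for further cases it may hold less often.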